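The question: how many numbers can be quoted as the barrier of the step `COC(=O)O[C:7]1=[CH:3][C@H:2](C)[S:9](=O)(=O)[CH2:6]1>>COC(=O)O[C:7](/[CH:3]=[CH:2]\C)=[CH2:6].O=[S:9]=O`, and what does each of them count?

Two bonds break, C2-S9 and C6-S9, and S9 leaves with its two oxygens as sulfur dioxide. C2-C3 rises to a double bond, C7-C6 rises to a double bond, and C3-C7 drops to a single bond. The drawn ring has five members, four carbons and one sulfur. C2 carries the methyl group, and the carbonate oxygen stands on C7. As drawn, from left to right, this step is a cheletropic loss of sulfur dioxide from a 3-sulfolene to a diene.

Three things are open. How high is the saddle point? From which minimum does the count start? How far does the number move when the level of theory changes on the same geometries?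

A number needs a convention first: barriers are counted from the reactant at its lowest located minimum; unless something else is named they are given in electronic energy, in the gas phase, at ωB97M-V/def2-TZVP//B3LYP-D3(BJ)/def2-SVP. On that footing the calculation arrives at a barrier in electronic energy above the reactant at its lowest located minimum at ωB97M-V/def2-TZVP//B3LYP-D3(BJ)/def2-SVP in the gas phase that comes to 37.1 kcal/mol.

Now the starting point. The step begins from one molecule, so separated partners do not come into the count. The path itself has a minimum at its reactant end, and that minimum is a starting point of its own. Counted from there, the same saddle point has a barrier in electronic energy above the minimum at the reactant end of the path at ωB97M-V/def2-TZVP//B3LYP-D3(BJ)/def2-SVP in the gas phase that comes to 37.4 kcal/mol.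

Next comes the level of theory, with the structures held as they are. Side by side, on the geometries optimised at B3LYP-D3(BJ)/def2-SVP, the saddle point's and those of the minima on both sides, the barrier in electronic energy above the reactant at its lowest located minimum in the gas phase comes to 22.9 kcal/mol at B3LYP-D3(BJ)/def2-SVP, 31.6 kcal/mol at M06-2X/6-311+G(d,p), 33.7 kcal/mol at M06-2X/6-31G(d), 35.1 kcal/mol at M06-2X/def2-TZVP and 37.1 kcal/mol at ωB97M-V/def2-TZVP. How far does each of the three other settings stand from the level on which the geometries were optimised? For the first setting, in electronic energy in the gas phase, the change from B3LYP-D3(BJ)/def2-SVP to M06-2X/6-31G(d)//B3LYP-D3(BJ)/def2-SVP raises the barrier, counted from the reactant at its lowest located minimum, by 10.9 kcal/mol. For the second setting, in electronic energy in the gas phase, the change from B3LYP-D3(BJ)/def2-SVP to M06-2X/6-311+G(d,p)//B3LYP-D3(BJ)/def2-SVP raises the barrier, counted from the reactant at its lowest located minimum, by 8.8 kcal/mol. At the end of this comparison stands the third setting: in electronic energy in the gas phase, the change from B3LYP-D3(BJ)/def2-SVP to M06-2X/def2-TZVP//B3LYP-D3(BJ)/def2-SVP raises the barrier, counted from the reactant at its lowest located minimum, by 12.2 kcal/mol.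

Where does the step lead? The path ends at the diene and sulfur dioxide. The step has a reaction energy of 3.0 kcal/mol in electronic energy between the minima at the two ends of the path at B3LYP-D3(BJ)/def2-SVP in the gas phase. It also has a reaction energy of 15.4 kcal/mol in electronic energy between the minima at the two ends of the path at ωB97M-V/def2-TZVP//B3LYP-D3(BJ)/def2-SVP in the gas phase.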